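Which bonds have to be made and which broken in `Cl[C:6]#[N+:2][O-:4].CN(C)[C:5]#[C:9]C>>CN(C)[c:5]1[c:6](Cl)[n:2][o:4][c:9]1C`? C6-C5 and O4-C9 form, and no atom is drawn as parting from a neighbour. C6-N2 drops to a double bond, and C5-C9 drops to a double bond.

The step drawn here, read from left to right, is a 1,3-dipolar cycloaddition of a nitrile oxide to an alkyne.

What does each partner bring to those bonds? The nitrile oxide `[O-:4][N+:2]#[C:6]Cl` is a chain of C6, N2 and O4. C6 carries a chlorine atom and is triply bonded to N2, which bears the formal positive charge, while O4 bears the formal negative charge. The alkyne `C[C:9]#[C:5]N(C)C` has its triple bond between C5 and C9. C5 carries a dimethylamino group and C9 a methyl group.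

What is new in the product? `C[c:9]1[o:4][n:2][c:6](Cl)[c:5]1N(C)C` holds a ring of five atoms, in which O4 stands between N2 and C9. On that ring C6 bears the chlorine atom, C5 the dimethylamino group and C9 the methyl group, and the product carries no formal charge.

On geometries from B3LYP-D3(BJ)/def2-SVP throughout: electronic energies in the gas phase, with barriers from the complex of the two partners. Between B3LYP-D3(BJ)/def2-SVP and ωB97M-V/def2-TZVP this step's barrier moves by +3.3 kcal/mol: from 15.5 kcal/mol to 18.8 kcal/mol. Eight of ten of the 37 steps of its class computed alike show a move between +1.6 kcal/mol and +4.6 kcal/mol, with a median of +2.8 kcal/mol: this step lies inside that span. On a next step computed alike the B3LYP-D3(BJ)/def2-SVP barrier and the class's median together estimate the barrier that ωB97M-V/def2-TZVP would give, allowance 1.8 kcal/mol: in eight of ten cases or more a counted step stayed within the allowance. With no median added, this step's two barriers, 15.5 kcal/mol and 18.8 kcal/mol, are 3.3 kcal/mol apart; once the median is added the distance is 0.5 kcal/mol (the sum: 18.3 kcal/mol): within the allowance. This step is itself among the 37 steps counted.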